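`F/[CH:8]=[CH:5]/[CH:1]=[CH2:2].O=C1C=CC(=O)[CH:6]=[C:3]1Br`

Ring to keep in view at the saddle point: six reacting atoms, C2, C1, C5, C8, C3 and C6, in the step `F/[CH:8]=[CH:5]/[CH:1]=[CH2:2].O=C1C=CC(=O)[CH:6]=[C:3]1Br>>O=C1C=CC(=O)[C@@H:6]2[CH2:2][CH:1]=[CH:5][C@H:8](F)[C@:3]12Br`. As drawn, from left to right, this step is a Diels-Alder reaction. The diene `[CH2:2]=[CH:1]/[CH:5]=[CH:8]/F` is a chain of four carbons, C2, C1, C5 and C8: C2 is a methylene end, and C8 carries one fluorine and one hydrogen, with the fluorine trans to C1 across the C5-C8 double bond. The dienophile `O=C1C=CC(=O)[C:3](Br)=[CH:6]1` is a bromobenzoquinone, a six-membered ring with two ketone groups; its reacting double bond is C6-C3, where C3 carries the bromine and C6 a hydrogen, and each of the two is bonded to a carbonyl carbon. Two bonds form: C2-C6 joins the methylene end to the hydrogen-bearing ring carbon, and C8-C3 joins the fluorine-bearing carbon to the bromine-bearing one. C2-C1, C5-C8 and C6-C3 each drop to a single bond, and C1-C5 rises to a double bond. The transition state is endo. New in the product `O=C1C=CC(=O)[C@@:3]2(Br)[C@@H:8](F)[CH:5]=[CH:1][CH2:2][C@@H:6]12` is a six-membered carbon ring fused to the quinone ring along C6-C3, with C3 bearing bromine and three ring carbons, and C8 bearing fluorine and hydrogen. Measured from the separated molecules, the two barriers share one level, B3LYP-D3(BJ)/def2-SVP, which also gave geometries and harmonic frequencies; each gas counts as ideal, 1 atm, 298.15 K; in this class two molecules meet at the saddle point. From electronic to Gibbs free energy a barrier adds three changes: zero-point energy, thermal enthalpy, and entropy times minus the temperature. In electronic energy the barrier is 6.8 kcal/mol, in free energy 22.2 kcal/mol: this step's correction comes to +15.4 kcal/mol. Two molecules become one unit at the saddle point, so free motion turns into vibration: the entropy term alone comes to +14.4 kcal/mol. 3,917 of this class's steps give a median correction of +15.0 kcal/mol; their middle four fifths span +14.2 kcal/mol to +15.8 kcal/mol; the step told here lies inside that range. For a further step of the class: its electronic barrier plus 15.0 kcal/mol, margin 0.8 kcal/mol: enough in at least four of five counted steps. The rule's answer for this step is 21.8 kcal/mol, the calculated barrier 22.2 kcal/mol; they part by 0.4 kcal/mol: inside the margin. B3LYP-D3(BJ)/def2-SVP puts this step's electronic barrier too low: on the same geometries ωB97M-V/def2-TZVP gives 13.8 kcal/mol.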